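What sits on and next to the reacting atoms as drawn? The step is `CC(=O)[C:8]#[N+:2][O-:1].CC(=O)O[CH:9]=[CH2:3]>>CC(=O)O[C@H:9]1[C:8](C(C)=O)=[N:2][O:1][CH2:3]1`. The step drawn here, read from left to right, is a 1,3-dipolar cycloaddition of a nitrile oxide to an alkene.

Which atoms of the nitrile oxide take part? In `CC(=O)[C:8]#[N+:2][O-:1]` the reacting atoms are the chain C8, N2, O1. C8 is triply bonded to N2, and N2 is singly bonded to O1. N2 carries a formal positive charge and O1 a formal negative charge. O1 bears no other group. C8 bears an acetyl group, attached through its carbonyl carbon, and this places a ketone carbonyl directly next to the reacting carbon.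

What does the alkene bring? In `CC(=O)O[CH:9]=[CH2:3]`, vinyl acetate, C9 and C3 are joined by a double bond. C3 is a methylene end with two hydrogens. C9 bears one hydrogen and an oxygen, and that oxygen links C9 to the carbonyl carbon of the acetate group.

Which bonds change? Two bonds form. C8-C9 forms between the carbon bearing the acetyl group and the carbon bearing the acetate oxygen. O1-C3 forms between the negatively charged oxygen and the methylene end. C9-C3 drops to a single bond, and C8-N2 drops to a double bond. At the saddle point the reacting atoms form a ring of five atoms.

What is new in the product? The molecule `CC(=O)O[C@@H:9]1[CH2:3][O:1][N:2]=[C:8]1C(C)=O` has a new ring of five atoms, with its oxygen and nitrogen neighbours in the ring. The acetyl group stands on C8, and the acetate oxygen stands on C9, a stereocentre as drawn. The product carries no formal charges.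

B3LYP-D3(BJ)/def2-SVP, gas phase, for energies, geometries and harmonic frequencies alike; in this class two molecules meet at the saddle point, and both barriers count from the separated molecules. Zero-point energy is what a molecule's vibrations keep at absolute zero; a barrier takes in its change from starting point to saddle point. The barrier goes from 10.1 kcal/mol in electronic energy to 11.1 kcal/mol with zero-point energy: by +1.0 kcal/mol. Over 1,460 counted reactions of the class: a median of +0.8 kcal/mol, +0.2 kcal/mol to +1.2 kcal/mol for four in five. What to try on a further reaction of the class: add 0.8 kcal/mol, allow a margin of 0.6 kcal/mol; at least four cases in five stayed inside that. Here: 10.1 kcal/mol plus 0.8 kcal/mol makes 10.9 kcal/mol, against 11.1 kcal/mol computed: 0.2 kcal/mol apart, inside the margin.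

How often such an estimate holds was counted on some computed cases of the class; for further cases it may hold less often.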